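`COC(=O)C[N-:1]/[N+:5](C)=[N:3]/C.FC(F)(F)[C:4]#[CH:6]`

Five atoms, N1, N5, N3, C4 and C6, make up the ring in which the bonds change in `COC(=O)C[N-:1]/[N+:5](C)=[N:3]/C.FC(F)(F)[C:4]#[CH:6]>>COC(=O)C[N:1]1[N:5](C)[N:3](C)[C:4](C(F)(F)F)=[CH:6]1`. The first reactant is a chain of three nitrogen atoms. Its end atom N1 carries a formal negative charge and bears a methylene group that leads on to a methyl ester. The middle atom N5 carries a formal positive charge and a methyl group, and it is joined to N1 by a single bond and to N3 by a double bond. The other end atom, N3, bears a methyl group. The second reactant is trifluoropropyne, a three-carbon molecule with a carbon-carbon triple bond at its end: C4 bears the trifluoromethyl group, and C6, the terminal carbon, bears a hydrogen atom. New bonds close at both ends of the nitrogen chain: N3-C4 forms at one end and N1-C6 forms at the other. No bond breaks as drawn. N3-N5 drops to a single bond, and C4-C6 drops to a double bond. The new ring holds three nitrogen atoms in a row and two carbon atoms and carries no formal charge, and each of its nitrogen atoms now bears three single bonds.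

46 reactions that we have computed ourselves make up a card (a summary in numbers, counted over reactions of one class) of this reaction's class: each is, as drawn, a 1,3-dipolar cycloaddition of an azimine to an alkyne; they all pair an azimine that bears methyl groups on its middle nitrogen and one end nitrogen and a group on the other, with a terminal alkyne; for each the path counted is the one that bonds the substituted carbon of the alkyne to the methyl-bearing end nitrogen of the dipole; each holds 15 to 19 non-hydrogen atoms in all. The setting: electronic energy, ωB97M-V/def2-TZVP//B3LYP-D3(BJ)/def2-SVP, the gas phase; a barrier is measured from the separated molecules. With 13.3 kcal/mol as their median, eight of ten of the card's barriers fall between 10.8 kcal/mol and 17.9 kcal/mol. Tried on its own members, each left out in turn, the median of the others misses the calculated barrier by 2.4 kcal/mol on the mean; 48% of these estimates lie within two kcal/mol. The estimate for this reaction is 13.3 kcal/mol: the median of the members beside it. Calculated, this reaction's barrier is 12.0 kcal/mol. Against the card's middle eight tenths this barrier lies inside the span. The estimate is 1.3 kcal/mol too high; this miss is smaller than the card's mean error, 2.4 kcal/mol. At the saddle point, in eight of ten of the card's reactions N3-C4 measures between 2.08 Å and 2.27 Å; the card's estimate is 2.13 Å, the calculated length 2.18 Å; in eight of ten of the card's reactions N1-C6 measures between 2.05 Å and 2.25 Å; the card's estimate is 2.16 Å, the calculated length 2.09 Å. The estimate has the two forming bonds equally long to within 0.03 Å; in the calculation N3-C4 is the longer.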